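`CC(C)(C)[C@H:2]1[CH:9]=[C:7](C)[O:6]1`

As drawn, a tert-butyl group and a hydrogen sit on C2, a methyl group sits on C7, and C9 between them bears one hydrogen and no other group: `CC(C)(C)[C@H:2]1[CH:9]=[C:7](C)[O:6]1>>CC(C)(C)/[CH:2]=[CH:9]\[C:7](C)=[O:6]`.

The step drawn here, read from left to right, is a four-electron ring opening of a 2H-oxete.

What makes up the ring of the reactant, `C[C:7]1=[CH:9][C@H:2](C(C)(C)C)[O:6]1`? It has four members, one oxygen and three carbons, joined in the sequence C2, C9, C7, O6, with O6 bonded back to C2. The one double bond of the ring is C7-C9. The other three ring bonds are single: C9-C2, O6-C7 and O6-C2.

What does each ring atom carry into the reaction? C2 is bonded to O6, C9, its hydrogen and the central carbon of the tert-butyl group, and it is the one stereocentre of the molecule. C7 is bonded to O6, C9 and the methyl carbon. O6 bears no substituent beyond its two ring bonds.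

Which bonds change? Each of the four ring bonds does. O6-C2 breaks, and the ring opens there. O6-C7 rises to a double bond. C9-C2 rises to a double bond. C7-C9 drops to a single bond. No new pair of atoms becomes bonded, and every hydrogen and both alkyl groups stay on the carbons that held them.

What is new in the product, `C[C:7](=[O:6])/[CH:9]=[CH:2]\C(C)(C)C`? It is an open-chain methyl ketone with its carbonyl group at C7. Its C9-C2 double bond is drawn Z, and the stereocentre at C2 is gone.

In this class one molecule passes through the saddle point; level, geometries and harmonic frequencies: B3LYP-D3(BJ)/def2-SVP; an ideal gas, 298.15 K, 1 atm; barriers count from the reactant at its lowest located minimum. Added here are the changes in zero-point energy and thermal enthalpy and the entropy term, which is minus the temperature times the change in entropy. In electronic energy 28.5 kcal/mol, in free energy 26.7 kcal/mol: this reaction's correction comes to -1.8 kcal/mol. 212 reactions of the class are counted: their median correction is -1.9 kcal/mol, and four of five run from -2.6 kcal/mol to -1.0 kcal/mol; here it lies inside that range. What to try on a further reaction of the class: take off 1.9 kcal/mol, allow a margin of 0.9 kcal/mol; at least four cases in five stayed inside that. 28.5 kcal/mol less 1.9 kcal/mol leaves 26.6 kcal/mol; computed: 26.7 kcal/mol; the gap, 0.1 kcal/mol, lies inside the margin.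

How often such an estimate holds was counted on some computed cases of the class; for further cases it may hold less often.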